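The forecaster in this case could see the structures, which bonds change, the level of theory and the medium. It could see no number from the calculation, neither an energy nor a length nor a bond order. The reaction as drawn is `O=C1CC[N+:2](=[CH2:6])[N-:9]1.C1CC1[CH:5]=[CH2:1]>>O=C1CC[N:2]2[CH2:6][C@@H:5](C3CC3)[CH2:1][N:9]12`. As drawn, from left to right, this step is a 1,3-dipolar cycloaddition of an azomethine imine to an alkene. Partner A is `[CH2:6]=[N+:2]1CCC(=O)[N-:9]1`, which bears N2, C6 and N9, and partner B is `[CH2:1]=[CH:5]C1CC1`, which bears C1 and C5.

Partner A is a five-membered ring that holds one carbonyl group. N2 bears a formal positive charge and is double-bonded to the methylene carbon C6. N9 bears a formal negative charge, stands next to N2 and is joined to the carbonyl carbon. Partner B is a terminal alkene, with the cyclopropyl group on C5 and a methylene end at C1. Two bonds form, C6-C5 and N9-C1, and C6-N2 and C5-C1 each drop to a single bond. The product as drawn holds two five-membered rings that share a nitrogen-nitrogen bond.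

The forecaster judged the alkene essentially unactivated, and it reasoned that the cyclopropyl group would add little electronic pull. From that it expected a barrier typical of an untuned pairing of dipole and alkene, above the very easy cases with activated alkenes. The forecaster reasoned that the carbonyl group on N9 would temper the nucleophilicity of that nitrogen. It expected the dipole to have a somewhat low-lying acceptor orbital centred on C6. From these two points the forecaster expected N9-C1 to stand noticeably longer than C6-C5 at the saddle point. The forecaster reasoned that the step would release much energy, since two strong sigma bonds would replace two weaker pi interactions. The saddle point should then sit early on the path, with both new bonds still long.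

The calculation locates the exo transition state, with a single imaginary frequency of 387i cm-1. The path has a single stage. The optimised structure has a C6-C5 distance of 2.16 Å at the transition state. The forecast of 2.20 Å for C6-C5 turned out 0.04 Å too long, which counts as a hit. At the other end of the alkene stands an N9-C1 distance of 2.24 Å. The forecast of 2.36 Å for N9-C1 turned out 0.12 Å too long, which counts as a hit. The two bonds then show a C6-C5 distance of 1.54 Å at the product end of the path and an N9-C1 distance of 1.44 Å.

How far have the bonds come? The bond orders are of Wiberg's kind, in the IAO basis and the charges are IAO charges, at B3LYP-D3(BJ)/def2-SVP. The forming pair shows C6-C5 with a bond order of 0.40 at the transition state and N9-C1 with a bond order of 0.32. The two bonds drawn double in the reactants show C6-N2 with a bond order of 1.35 and C5-C1 with a bond order of 1.51. C6-C5 stands at 41% of its change in bond order, and N9-C1 stands at 32% of its change in bond order. On average the two forming bonds stand at 37% of their change in bond order. On where this places the saddle point, the blind forecast that the transition state would be early holds: this is an early transition state.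

Two further measures describe the encounter of the partners. The gap from the HOMO of partner A to the LUMO of partner B at B3LYP-D3(BJ)/def2-SVP, 6.6 eV, is larger than the gap from the HOMO of partner B to the LUMO of partner A at B3LYP-D3(BJ)/def2-SVP, 4.9 eV. The partners themselves carry a net charge of -0.02 e on partner A at the transition state and a net charge of 0.02 e on partner B at the transition state.

The energies come next. The setting, unless another is named: electronic energy, ωB97M-V/def2-TZVP//B3LYP-D3(BJ)/def2-SVP, the gas phase, with a barrier measured from the separated molecules. What each partner pays to reach its shape at the saddle point is the next question. The electronic distortion energy of partner A at B3LYP-D3(BJ)/def2-SVP in the gas phase, 14.5 kcal/mol, is larger than that of partner B, 9.4 kcal/mol. Against those costs stands an electronic interaction energy of -16.2 kcal/mol between the two distorted partners at the transition state at B3LYP-D3(BJ)/def2-SVP in the gas phase. The step as a whole comes with a -44.5 kcal/mol reaction energy at ωB97M-V/def2-TZVP//B3LYP-D3(BJ)/def2-SVP in the gas phase, in electronic energy, between the separate, relaxed molecules of the two sides. The climb itself opens with a barrier of 7.6 kcal/mol at B3LYP-D3(BJ)/def2-SVP in the gas phase, in electronic energy, above the separated molecules. Last stands a barrier of 11.7 kcal/mol at ωB97M-V/def2-TZVP//B3LYP-D3(BJ)/def2-SVP in the gas phase, in electronic energy, above the separated molecules. The blind forecast of 18.5 kcal/mol for the barrier in electronic energy above the separated molecules at ωB97M-V/def2-TZVP//B3LYP-D3(BJ)/def2-SVP in the gas phase turned out 6.8 kcal/mol too high.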